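A: The step as drawn is `N(C)[C@@H](CC[C@H](c1c([c:3]c(OC[CH:5]=[CH2:2])cc1Cl)Cl)NC)c1c(cc(O)cc1Cl)Cl>>c1c(c([C@@H](NC)CC[C@@H](NC)c2c(Cl)cc3[c:3]([C@@H:5]([CH2:2])CO3)c2Cl)c(cc1O)Cl)Cl`. C3 is a ring carbon that carries no hydrogen. One of its ring neighbours bears the allyloxy group and the other bears a chlorine. C5 is the inner alkene carbon of that allyl group, and C2 is its terminal methylene.

B: Which bonds change?

A: C5-C3 forms, and C2-C5 turns into a single bond. In the product C2 is a methylene that carries the unpaired electron.

A: The drawing shows an attack of an aryl radical on an allyl group that closes a five-membered ring.

B: What would one expect from the structures alone?

A: The forecaster reasoned that aryl radicals rank among the most reactive carbon radicals. It reasoned that a stronger sigma bond replacing a pi bond should make the step strongly exothermic. The forecaster pictured an early transition state from this. It argued that the main cost should be the bending of the short tether. It expected the length of the forming bond to follow from that early character.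

B: What does the transition state look like?

A: The optimised structure shows C5-C3 measuring 2.34 Å in the transition structure, with a C2-C5 distance of 1.34 Å at the transition state. The forecast of 2.32 Å for C5-C3 was 0.02 Å too short.

B: And on the two sides of it?

A: Computed lengths there are C2-C5 measuring 1.32 Å at the start of the path, C2-C5 measuring 1.48 Å at the product end of the path and C5-C3 measuring 1.52 Å at the product end.

B: What is the barrier?

A: The scale is gas-phase electronic energy, from the starting minimum. OrbMol v2 (a neural network potential) supplied both energies and geometries. The step has a 1.9 kcal/mol barrier. The blind forecast of 5.5 kcal/mol for the barrier was 3.6 kcal/mol too high. The path was followed from a single initial conformer.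

B: Where does the step finish?

A: The calculation reports a reaction energy that comes to -35.6 kcal/mol between the two end minima. The potential aims to copy ωB97M-V in def2-TZVPD.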